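Student: What happens along the path when this allylic thiocyanate becomes an isothiocyanate, and how high is the barrier on the way?

Tutor: Begin with the drawing, `c1cc(/[CH:9]=[CH:1]/[CH2:8][S:7][C:3]#[N:6])ccn1>>c1cc([C@@H:9]([N:6]=[C:3]=[S:7])[CH:1]=[CH2:8])ccn1`. In the reactant the pyridine ring sits on C9, and C9 is double-bonded to C1. C1 is joined to the methylene carbon C8, which carries S7. S7 in turn carries the cyano group, made up of C3 and N6. In the product N6 sits on C9 beside the pyridine ring, and C8 is a terminal methylene carbon. So N6-C9 forms and S7-C8 breaks, while C1-C9 drops to a single bond, C3-N6 drops from a triple to a double bond, and C8-C1 and S7-C3 each rise to a double bond.

The step drawn here, read from left to right, is a [3,3]-sigmatropic rearrangement of an allylic cyanate or thiocyanate to an isocyanate or isothiocyanate.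

What would one predict from these structures alone? The forecaster pictured the six reacting atoms in one ring and expected a single passage through one saddle with no intermediate. It expected S7-C8 to change before N6-C9 because a sulfur-carbon bond should be long and soft and the thiocyanate group should depart easily. The forecaster reasoned that the pyridine ring would lose its conjugation with C9-C1, and it expected that loss to raise the barrier. It judged that a conjugated reactant with a weak leaving bond would give a transition state roughly midway along the path.

Now let us follow the path from the reactant end. The level is B3LYP-D3(BJ)/def2-SVP in the gas phase, the energies are given in electronic energy and a barrier is counted from the minimum at the reactant end of the path, unless something else is named. Keep one more convention in mind: by bond order is meant the Wiberg bond order in the IAO basis.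

Watch the two bonds N6-C9 and S7-C8: 3% into the stretch of the path in which the bonds change, the electronic energy at B3LYP-D3(BJ)/def2-SVP in the gas phase stands at 6.1 kcal/mol above the minimum at the reactant end of the path; N6-C9 is 2.75 Å long (bond order 0.02), S7-C8 is 2.01 Å long (0.82).

Where does the transition state lie? The transition state is reached at 52% of the stretch of the path in which the bonds change. The blind forecast that the transition state would be central holds: judged by how far the bond changes have come at the transition state, 54% on average (under 40% early, over 60% late), the transition state is central; the per cent of the stretch says where it lies on the way, which is another measure.

How high is the climb to that point? The calculation arrives at a barrier that comes to 27.4 kcal/mol above the minimum at the reactant end of the path, in electronic energy at ωB97M-V/def2-TZVP//B3LYP-D3(BJ)/def2-SVP in the gas phase. The path's own profile has a barrier that comes to 18.8 kcal/mol above the minimum at the reactant end of the path, in electronic energy at B3LYP-D3(BJ)/def2-SVP in the gas phase. The blind forecast of 25.0 kcal/mol for the barrier in electronic energy above the minimum at the reactant end of the path at B3LYP-D3(BJ)/def2-SVP in the gas phase turned out 6.2 kcal/mol too high.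

Do the two bonds change together, or one after the other? The blind forecast that S7-C8 would change before N6-C9 along the path holds: along the path S7-C8 changes before N6-C9. In figures, S7-C8 has made half of its change by 32% of the stretch of the path in which the bonds change, while N6-C9 has made half of its change by 62% of that stretch. The blind forecast that the path would run in one stage holds: the path runs in one stage.

Come back now to N6-C9 and S7-C8 on the far side of the saddle: 75% into the stretch of the path in which the bonds change, the electronic energy at B3LYP-D3(BJ)/def2-SVP in the gas phase stands at 11.1 kcal/mol above the minimum at the reactant end of the path; N6-C9 is 1.65 Å long (bond order 0.75), S7-C8 is 2.96 Å long (0.06).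

The path goes on beyond the point at 75% of that stretch: the energy there is still 17.4 kcal/mol above the minimum at the product end of the path. The calculation finds a reaction energy of -6.3 kcal/mol between the minima at the two ends of the path, in electronic energy at B3LYP-D3(BJ)/def2-SVP in the gas phase. On the same geometries the more reliable ωB97M-V/def2-TZVP gives this step a reaction energy of -0.4 kcal/mol.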